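`O[C:1]1=[CH:9]N[CH:7]=[N:8]C1>>O[C:1]12C[N:8]1[CH:7]1N[CH:9]12` is the first reaction, and `C1C[C@@H:13]2[C@H]1[C@@H:6]2[O:12][CH3:3]>>C1C[CH2:13]C1[CH:6]=[O+:12][CH2-:3]` is the second.

What goes into the first reaction is one molecule, `O[C:1]1=[CH:9]N[CH:7]=[N:8]C1`. It is a ring of six atoms, four carbons and two nitrogens, with a hydroxyl group outside the ring.

Going round from C1, which carries the hydroxyl group, the ring passes C9, then a nitrogen that bears a hydrogen, then C7, then N8, and then an unlabelled methylene group that leads back to C1. Two double bonds are drawn in it: one joins C1 to C9, the other joins C7 to N8. The nitrogen with its hydrogen stands between C9 and C7, and the methylene group stands between N8 and C1.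

Six bonds to hydrogen can be counted off this drawing: one on the oxygen, one on the ring nitrogen, one each on C9 and C7, and two on the methylene group.

Two bonds form across the ring. C7-C9 forms between the two carbons that flank the nitrogen with its hydrogen, and C1-N8 forms between the two atoms that flank the methylene group. C1-C9 drops to a single bond, and C7-N8 drops to a single bond likewise. Every atom keeps the neighbours it had and takes on a new one where a double bond used to be.

In the product `O[C:1]12C[N:8]1[CH:7]1N[CH:9]12` the atoms C1, N8, C7 and C9 are joined in a ring of four. Two rings of three atoms lean on its edges. One holds the methylene group beside the newly joined carbon and nitrogen; the other holds the nitrogen with its hydrogen beside the two newly joined carbons. Both double bonds are gone, and each bond of the three fused rings is drawn single. The hydroxyl group is still in place, on a carbon that now has four neighbours other than hydrogen. At the saddle point the reacting atoms form a ring of four.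

The level is ωB97M-V/def2-TZVP on geometries from B3LYP-D3(BJ)/def2-SVP in the gas phase throughout; each barrier is counted from the minimum at the reactant end of the path. Temperature 298.15 K; zero-point and thermal terms from a frequency calculation at B3LYP-D3(BJ)/def2-SVP.

The first reaction's barrier in kcal/mol: electronic energy 85.3; with zero-point energy 83.7; enthalpy 82.9; free energy (harmonic, 1 atm) 85.5; free energy (low modes after Grimme, 1 M) 84.8.

Into the second reaction goes one molecule too, `C1C[C@@H:13]2[C@H]1[C@@H:6]2[O:12][CH3:3]`. It holds two fused carbon rings, one of four atoms and one of three, which share a bond.

C13 is one end of the shared bond, and an unlabelled carbon is the other end. C6 is the remaining corner of the ring that these two close. C6 carries a methoxy group: O12 joins C6 to the methyl carbon C3, and H3 is one of the three hydrogens on C3. The drawing has neither a double bond nor a formal charge.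

Ten bonds to hydrogen can be counted here: four on the two ring methylene groups, one each on C13, on its unlabelled partner and on C6, and three on C3.

C3-H3 breaks and C13-H3 forms: the hydrogen goes from the methyl carbon to a ring carbon. C6-C13 breaks, and with it the ring that held C6 is opened. O12-C6 rises to a double bond.

What remains is `C1C[CH2:13]C1[CH:6]=[O+:12][CH2-:3]`. The ring of four carbons is untouched. C13 is now a methylene group in it, and the unlabelled carbon next to it carries a chain of C6, O12 and C3. O12 bears a positive formal charge, and C3, now with two hydrogens, bears a negative one. New at the end are a carbon-oxygen double bond and a pair of opposite formal charges; one ring is gone.

The barrier of the second reaction, kind by kind, in kcal/mol: 80.4 (electronic energy), 76.3 (with zero-point energy), 76.0 (enthalpy), 76.7 (free energy, harmonic, 1 atm), 76.6 (free energy, low modes after Grimme, 1 M).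

From 1 atm to 1 M neither free-energy barrier moves: in each reaction one species becomes one saddle point. The low modes' treatment after Grimme moves the first reaction's barrier by about -0.7 and the second's by about 0.0 kcal/mol in the last step, apart from the standard state.

Read off the drawings, the two reactions are alike in a few things. Each starts from a single uncharged molecule, each rearranges the atoms it has, and each touches four bonds. In much else they part. The first reaction builds rings: one ring goes in and three come out. The second opens a ring: two go in and one comes out. The first uses up two double bonds, and the second makes one. The first has a nitrogen atom among those that react, while the second has carbon, oxygen and hydrogen. The first ends without formal charges, the second with two.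

On the atoms whose bonds change, in the second reaction a hydrogen is among the atoms whose bonds form or break, in the first reaction none is; both start from one molecule and end as one.

With the methyl hydrogen on the move in one drawing and every hydrogen at rest in the other, zero-point energy shifts the second reaction's barrier by -4.1 and the first reaction's by -1.6 kcal/mol; 2.5 kcal/mol lies between the two steps, and the lower one is the second reaction's. Turning to the six and the ten bonds to hydrogen counted off the drawings, above 2,500 cm-1 the first reaction has six modes in the reactant and six at the saddle point, the second ten and nine; in both the first count equals the number of bonds to hydrogen atoms; in the second reaction one bond to hydrogen breaks, C3-H3, and one such mode is missing at the saddle point; in the first reaction none breaks and none is missing. Where C3-H3 breaks and where every bond to hydrogen is kept, the modes above 2,500 cm-1 move the first reaction's barrier by -0.6 and the second's by -4.4 kcal/mol: the second reaction's part is the lower by 3.8 kcal/mol; all other modes together move the first's by -1.0 and the second's by +0.3 kcal/mol. In the pair at hand, a ring closure beside a hydrogen shift, the zero-point step is the lower where a hydrogen is among the atoms whose bonds form or break, as in 79 of 100 pairs of this kind. In the second reaction the bond to hydrogen that is being broken has lost its stiff stretch at the saddle point: that motion has become the way over the barrier; half a quantum of a stretch near 3,000 cm-1, some 4 kcal/mol, is no longer there to be paid.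

For the closure of the four-membered ring from two double bonds, -1.6 kcal/mol is the first reaction's zero-point step; the 2,894 reactions from one molecule with no hydrogen among the atoms whose bonds form or break, whose changing bonds close a ring of four, have a median of -1.9, with the first tenth at -3.3 and the last at -0.8 kcal/mol: it lies between the two tenths. The shift of the methyl hydrogen to the ring carbon has its own place: -4.1 kcal/mol is the second reaction's zero-point step; the 830 reactions from one molecule, where a hydrogen goes from carbon to carbon, have a median of -3.7, with the first tenth at -5.2 and the last at -2.7 kcal/mol: it lies between the two tenths.

Ring closure and hydrogen shift set side by side, in electronic energy the first reaction's barrier is the higher by 4.9 kcal/mol, in free energy (low modes after Grimme, 1 M) by 8.2 kcal/mol: the gap has grown by 3.3 kcal/mol.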